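`O=[c:3]1o[cH:1][cH:9][nH:7]1`

Four atoms make up the ring in which the bonds change at the saddle point: C1, C9, N7 and C3. Everything that happens in this step happens among them.

The starting material is `O=c1[nH]cco1`, a five-membered ring that holds an oxygen atom, a carbonyl carbon and a nitrogen bearing hydrogen, along with two ring carbons that each carry one hydrogen. With labels it is drawn as `O=[c:3]1o[cH:1][cH:9][nH:7]1`. C3 is the carbonyl carbon, held between the ring oxygen and N7. C1 sits next to that same ring oxygen, and C9 links C1 to N7.

The product is `[H]/[N:7]=[CH:9]/[CH:1]1O[C:3]1=O`. Here C3-C1 forms, which closes a three-membered ring made of C1, the oxygen and C3, with the carbonyl oxygen still on C3. N7-C3 breaks, so the nitrogen leaves the carbonyl carbon and the old ring is opened. N7-C9 rises to a double bond, and the nitrogen keeps its hydrogen. C1-C9 drops to a single bond, and this bond now ties the imine arm to the small ring. One bond forms and one bond breaks, and the whole change is a ring contraction written as `O=[c:3]1o[cH:1][cH:9][nH:7]1>>[H]/[N:7]=[CH:9]/[CH:1]1O[C:3]1=O`.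

The saddle point and the minima on both sides of it were optimised at B3LYP-D3(BJ)/def2-SVP; every other level was applied as a single point to those structures.

For somebody who wants to read such a result with care, three questions are open. How high is the climb out of the starting material? What does each of the other levels give for that same climb? And what does the product cost against the starting material?

A word on conventions comes before any energy: energies are given in electronic energy at B3LYP-D3(BJ)/def2-SVP in the gas phase, unless something else is named, and a barrier is counted from the minimum at the reactant end of the path.

For the climb, keeping the structures of the saddle point and of the minima on both sides as B3LYP-D3(BJ)/def2-SVP gave them, the barrier in electronic energy above the minimum at the reactant end of the path in the gas phase is 84.6 kcal/mol at B3LYP-D3(BJ)/def2-SVP, 84.4 kcal/mol at B3LYP/def2-SVP, 85.7 kcal/mol at M06-2X/def2-TZVP and 83.9 kcal/mol at ωB97M-V/def2-TZVP.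

The cost of the product is a separate matter. At the level of the geometry the calculation finds a reaction energy of 47.9 kcal/mol in electronic energy between the minima at the two ends of the path at B3LYP-D3(BJ)/def2-SVP in the gas phase. With the dispersion term left out, the result is a reaction energy of 47.3 kcal/mol in electronic energy between the minima at the two ends of the path at B3LYP/def2-SVP//B3LYP-D3(BJ)/def2-SVP in the gas phase. Next comes a reaction energy of 46.3 kcal/mol in electronic energy between the minima at the two ends of the path at M06-2X/def2-TZVP//B3LYP-D3(BJ)/def2-SVP in the gas phase. The fourth value is a reaction energy of 45.2 kcal/mol in electronic energy between the minima at the two ends of the path at ωB97M-V/def2-TZVP//B3LYP-D3(BJ)/def2-SVP in the gas phase.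

Now the shifts of the barrier against the geometry's own level, in the same order. As for the dispersion term, at B3LYP-D3(BJ)/def2-SVP, in electronic energy, the D3(BJ) dispersion term moves the barrier, counted from the minimum at the reactant end of the path, by 0.2 kcal/mol, which counts as about the same. Set against B3LYP-D3(BJ)/def2-SVP, M06-2X/def2-TZVP//B3LYP-D3(BJ)/def2-SVP raises the barrier, counted from the minimum at the reactant end of the path, by 1.1 kcal/mol, both in electronic energy in the gas phase. Set against B3LYP-D3(BJ)/def2-SVP, ωB97M-V/def2-TZVP//B3LYP-D3(BJ)/def2-SVP moves the barrier, counted from the minimum at the reactant end of the path, by 0.7 kcal/mol, which counts as about the same, both in electronic energy in the gas phase.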